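Look at the reactant `C/C(N)=C(/C)C(C)(C)O` with me, and then at its labelled form, `C/[C:6](N)=[C:2](/C)[C:9](C)(C)[OH:8]`. What sits on the reacting atoms? C6 carries an amino group and a methyl group and is drawn with a double bond to C2. C2 carries a methyl group and is joined to C9. C9 bears two methyl groups and the hydroxyl oxygen O8. Now the product, `C[C:6](N)([OH:8])[C:2](C)=[C:9](C)C`. Where is the hydroxyl group now? On C6, next to the amino group. So you can read the changes straight off the drawings. C6-O8 forms. C9-O8 breaks. C2-C6 drops to a single bond. C9-C2 rises to a double bond. The hydroxyl group keeps its hydrogen and passes from one end of the three-carbon chain to the other.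

What do the reacting atoms look like at the saddle point? There C6, C2, C9 and O8 form a ring of four atoms. The saddle point and the minima on both sides of it were optimised at B3LYP-D3(BJ)/def2-SVP, and the other levels are single points on those geometries.

How high is the barrier, and how does the number differ from level to level? You need a convention to begin with: what follows is electronic energy at B3LYP-D3(BJ)/def2-SVP in the gas phase wherever nothing else is named, with each barrier counted from the minimum at the reactant end of the path.

Take the shifts one at a time. In the calculation, going from B3LYP-D3(BJ)/def2-SVP to M06-2X/def2-TZVP//B3LYP-D3(BJ)/def2-SVP, in electronic energy in the gas phase, raises the barrier, counted from the minimum at the reactant end of the path, by 2.5 kcal/mol. For the remaining level, going from B3LYP-D3(BJ)/def2-SVP to ωB97M-V/def2-TZVP//B3LYP-D3(BJ)/def2-SVP, in electronic energy in the gas phase, moves the barrier, counted from the minimum at the reactant end of the path, by 1.0 kcal/mol, which counts as about the same.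

Now you can take in the barriers themselves, in the same order of levels: on the geometries optimised at B3LYP-D3(BJ)/def2-SVP, the saddle point's and those of the minima on both sides, the barrier in electronic energy above the minimum at the reactant end of the path in the gas phase comes to 57.1 kcal/mol at B3LYP-D3(BJ)/def2-SVP, 59.6 kcal/mol at M06-2X/def2-TZVP and 56.1 kcal/mol at ωB97M-V/def2-TZVP.

What about the energy between the two ends of the path? At the geometry's own level the calculation finds a 1.0 kcal/mol reaction energy in electronic energy between the minima at the two ends of the path at B3LYP-D3(BJ)/def2-SVP in the gas phase. The next level has a 1.6 kcal/mol reaction energy in electronic energy between the minima at the two ends of the path at M06-2X/def2-TZVP//B3LYP-D3(BJ)/def2-SVP in the gas phase. The remaining one comes out with a 1.1 kcal/mol reaction energy in electronic energy between the minima at the two ends of the path at ωB97M-V/def2-TZVP//B3LYP-D3(BJ)/def2-SVP in the gas phase.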